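Oxazol-2-yl member: `C[C:4](=[O:8])/[CH:5]=[CH:3]\[O:2][C:1](=O)c1ncco1>>C/[C:4]([O:8][C:1](=O)c1ncco1)=[CH:5]/[CH:3]=[O:2]`

Hydrogen member: `C[C:4](=[O:8])/[CH:5]=[CH:3]\[O:2][CH:1]=O>>C/[C:4]([O:8][CH:1]=O)=[CH:5]/[CH:3]=[O:2]`

As drawn, from left to right, either reaction is a 1,5-shift of an acyl group between the two oxygens of an enol ester of a 1,3-dicarbonyl compound.

One change separates the two structures: the group on C1, an oxazol-2-yl ring in the oxazol-2-yl member and a hydrogen atom in the hydrogen member. The rest of the drawing is the same in both, labels included. The oxazol-2-yl group is a five-membered ring with one nitrogen and one oxygen, joined through the ring carbon that lies between those two atoms.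

Note to self on the reactants: each one is a ketone and an enol ester in a single molecule. Walking along the chain, C4 carries a methyl group and the ketone oxygen O8 and is joined to C5; C5 is double-bonded to C3; C3 carries O2; and O2 carries the ester carbon C1, which has its own carbonyl oxygen.

In both reactions O8-C1 forms and O2-C1 breaks. C4-C5 rises to a double bond and C5-C3 drops to a single bond. C3-O2 rises to a double bond and O8-C4 drops to a single bond. The changed group sits directly on C1, the atom that gains one bond and loses another. Each product holds an aldehyde, made up of C3 with its hydrogen and O2, and an enol ester in which O8 links C4 to C1.

No structure is optimised anew in the solvent model: the geometries are the gas-phase ones; a barrier means, for both members, the height above the reactant at its lowest located minimum; electronic energy and the level B3LYP-D3(BJ)/def2-SVP hold for every barrier here; no lower barrier is named where the two lie within 1.0 kcal/mol.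

In the gas phase the barrier is 18.5 kcal/mol for the oxazol-2-yl member and 14.5 kcal/mol for the hydrogen member: the hydrogen member has the lower one, by 4.0 kcal/mol.

For the oxazol-2-yl member the barrier in a conductor-like polarizable continuum model of acetonitrile is 17.7 kcal/mol, for the hydrogen member it is 14.8 kcal/mol, a gap of 2.9 kcal/mol with the hydrogen member as the lower.

The barriers move by -0.8 kcal/mol for the oxazol-2-yl member and by +0.3 kcal/mol for the hydrogen member between the gas phase and the conductor-like model of acetonitrile; the gap, the hydrogen member's barrier less the oxazol-2-yl member's, goes from -4.0 kcal/mol to -2.9 kcal/mol: a move of 1.1 kcal/mol.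

Over 311 counted pairs, made of 235 reactions of this class, a gap moves by 0.3 kcal/mol in the median where a barrier moves by 0.5 kcal/mol (sizes alone), and by 0.8 kcal/mol or less in eight pairs of ten; where the gap is called in the gas phase, in 175 pairs, the order holds in the conductor-like model of acetonitrile in 149, turns in none and is too close to call in 26; this pair is one of those counted.

When a further pair of the class is taken up, the gap in the conductor-like model of acetonitrile is usually found within 0.8 kcal/mol of the gap in the gas phase; a barrier by itself moves by 0.5 kcal/mol in the median, more than a gap (0.3 kcal/mol) but less than twice as far; what is counted is how the change of medium carries through a pair, not the error of the continuum model.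

This pair's gap moves by 1.1 kcal/mol, beyond the 0.8 kcal/mol that eight of ten keep; the pair's order holds: the hydrogen member has the lower barrier in the gas phase and in the conductor-like model of acetonitrile.

How often such an estimate holds was counted on some computed cases of the class; for further cases it may hold less often.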